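`[CH:5]#[CH:1].COCO[BH:8]OCOC`

What sits on the reacting atoms? B8 carries one hydrogen, H8, and two oxygen atoms, and each oxygen leads on through a methylene group to a second oxygen and a methyl group. C5 and C1 each carry one hydrogen and nothing else, and a triple bond joins them. The step as drawn is `[CH:5]#[CH:1].COCO[BH:8]OCOC>>COCO[B:8](OCOC)[CH:5]=[CH2:1]`. The step drawn here, read from left to right, is a hydroboration of an alkyne by a free monomeric borane, boron and hydrogen adding to one side over four centres. Reading the two sides against each other, C5-B8 forms, C1-H8 forms and B8-H8 breaks. Two bonds form and one breaks, and the product has a carbon-carbon double bond where the alkyne had its triple bond.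

How high is the saddle point between these two ends? Is there one number for that height, or several? And from which point is the height to be counted?

What has to be known before any energy can be quoted? Unless something else is named, an energy here is an electronic energy at ωB97M-V/def2-TZVP on geometries from B3LYP-D3(BJ)/def2-SVP in the gas phase, and a barrier is counted from the separated molecules. On those terms the saddle point stands at a 29.3 kcal/mol barrier in electronic energy above the separated molecules at ωB97M-V/def2-TZVP//B3LYP-D3(BJ)/def2-SVP in the gas phase.

Is that bare figure the whole answer? Take zero-point energy next, which brings a 29.6 kcal/mol barrier in electronic energy with zero-point energy above the separated molecules at ωB97M-V/def2-TZVP//B3LYP-D3(BJ)/def2-SVP in the gas phase. Going from electronic energy to electronic energy with zero-point energy at B3LYP-D3(BJ)/def2-SVP in the gas phase moves the barrier, counted from the separated molecules, by 0.3 kcal/mol, which counts as about the same. What of enthalpy? The calculation has a 28.7 kcal/mol barrier in enthalpy above the separated molecules at ωB97M-V/def2-TZVP//B3LYP-D3(BJ)/def2-SVP in the gas phase. Going from electronic energy to enthalpy at B3LYP-D3(BJ)/def2-SVP in the gas phase moves the barrier, counted from the separated molecules, by 0.6 kcal/mol, which counts as about the same.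

And free energy? Here the step shows a 39.2 kcal/mol barrier in free energy (harmonic, 1 atm) above the separated molecules at ωB97M-V/def2-TZVP//B3LYP-D3(BJ)/def2-SVP in the gas phase. Going from electronic energy to free energy (harmonic, 1 atm) at B3LYP-D3(BJ)/def2-SVP in the gas phase raises the barrier, counted from the separated molecules, by 9.9 kcal/mol.

Does the handling of soft vibrations matter? The treatment of low modes after Grimme gives each vibration an entropy between that of a harmonic oscillator and that of a free rotor, nearer the rotor the softer the vibration, while zero-point energy and enthalpy stay harmonic. With it the step has a 39.8 kcal/mol barrier in free energy (low modes after Grimme, 1 atm) above the separated molecules at ωB97M-V/def2-TZVP//B3LYP-D3(BJ)/def2-SVP in the gas phase.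

One choice remains among the kinds of energy, the standard state. What does it do to these figures? The harmonic treatment now gives a 37.3 kcal/mol barrier in free energy (harmonic, 1 M) above the separated molecules at ωB97M-V/def2-TZVP//B3LYP-D3(BJ)/def2-SVP in the gas phase. The low-mode treatment gives a 37.9 kcal/mol barrier in free energy (low modes after Grimme, 1 M) above the separated molecules at ωB97M-V/def2-TZVP//B3LYP-D3(BJ)/def2-SVP in the gas phase.

All of these figures count from the separated molecules. Is that the only place to stand? The two partners also form a complex at the reactant end of the path, and that minimum is a starting point of its own. From there the step has a 33.5 kcal/mol barrier in electronic energy above the complex of the two partners at ωB97M-V/def2-TZVP//B3LYP-D3(BJ)/def2-SVP in the gas phase. On the free-energy side the same minimum gives a 35.0 kcal/mol barrier in free energy (harmonic, 1 M) above the complex of the two partners at ωB97M-V/def2-TZVP//B3LYP-D3(BJ)/def2-SVP in the gas phase. How far apart do the two zeros lie? Counted from the complex of the two partners the barrier in electronic energy at B3LYP-D3(BJ)/def2-SVP in the gas phase is 6.3 kcal/mol higher than counted from the separated molecules. Keep basis-set superposition in mind: with a double-zeta basis, partners that sit close use each other's basis functions, so the complex and the saddle point both come out a few kcal/mol too low relative to the separated molecules.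

Where does the step lead?

The step has a -44.3 kcal/mol reaction energy in electronic energy between the minima at the two ends of the path at ωB97M-V/def2-TZVP//B3LYP-D3(BJ)/def2-SVP in the gas phase.

The path shows a -45.9 kcal/mol reaction energy in electronic energy between the minima at the two ends of the path at B3LYP-D3(BJ)/def2-SVP in the gas phase.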